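`Clc1ccccc1[C:1]#[N+:10][N-:7][C:8]1=[C:2]([CH3:6])CCC1`

The bond to make is H6-C1 and the bond to break is H6-C6, in the reaction `Clc1ccccc1[C:1]#[N+:10][N-:7][C:8]1=[C:2]([CH3:6])CCC1>>Clc1ccccc1/[CH:1]=[N:10]/[N:7]=[C:8]1/CCC[C:2]1=[CH2:6]`. The step drawn here, read from left to right, is a [1,6] shift of hydrogen from a methyl group, cis to the dipole on the far carbon of the vinyl group, to the nitrile carbon of an N-vinyl nitrile imine, giving an azine. This shift is one of two rival steps of this nitrile imine, and this calculation does not show it to beat the other, ring closure to a 4H-pyrazole.

What is the reactant? It is one molecule, `[CH3:6][C:2]1=[C:8]([N-:7][N+:10]#[C:1]c2ccccc2Cl)CCC1`, built on a chain of four atoms: C1, N10, N7 and C8. C1 bears a phenyl ring, and that ring carries chlorine on the carbon next to the one bonded to C1. C1 is triply bonded to N10, which carries the formal positive charge. N7 carries the formal negative charge and is singly bonded to N10 and to C8.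

What surrounds the vinyl group? C8 is double-bonded to C2, and both atoms belong to a five-membered ring closed by three methylene groups. C2 also bears the methyl group, C6, and H6 is one of its three hydrogens.

Which other bonds change between the two drawings? C6-C2 rises to a double bond, and C8-N7 rises to a double bond. C2-C8 drops to a single bond, and N10-C1 drops to a double bond.

What is new in the product? The product, `[CH2:6]=[C:2]1CCC/[C:8]1=[N:7]/[N:10]=[CH:1]/c1ccccc1Cl`, is free of formal charges: C1 bears the former H6 and the phenyl ring, and C6 is now a methylene end on the ring.

The geometries come from B3LYP-D3(BJ)/def2-SVP; the barriers, electronic energies in the gas phase, count from the reactant at its lowest located minimum. The barrier of this step: 26.8 kcal/mol at B3LYP-D3(BJ)/def2-SVP; 27.1 kcal/mol at B3LYP-D3(BJ)/def2-TZVP; the move, +0.3 kcal/mol. In its class 99 steps are computed alike, median move +0.5 kcal/mol; between +0.3 kcal/mol and +1.0 kcal/mol fall eight of ten moves: this step lies at the lower edge of that span. Little comes from the class's median move, +0.5 kcal/mol, so look to the allowance; on a next step computed alike the B3LYP-D3(BJ)/def2-SVP barrier and the class's median together estimate the barrier that B3LYP-D3(BJ)/def2-TZVP would give, allowance 0.5 kcal/mol: in the class itself that held for eight of ten or more of the steps. Taken as it is, this step's barrier at B3LYP-D3(BJ)/def2-SVP misses the one at B3LYP-D3(BJ)/def2-TZVP by 0.3 kcal/mol; adding the median gives 27.3 kcal/mol and leaves 0.2 kcal/mol: within the allowance. This step belongs to the 99 steps counted.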